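Where on its path does the saddle point of the step `c1ccc(O[C@@H:6]([CH:1]=[CH2:9])[O:4][C:2]#[N:8])cc1>>c1ccc(O/[CH:6]=[CH:1]\[CH2:9][N:8]=[C:2]=[O:4])cc1` lie, and where does that stand among the steps of its class?

Begin with the groups at the reacting atoms of the reactant `[CH2:9]=[CH:1][C@@H:6]([O:4][C:2]#[N:8])Oc1ccccc1`. C6 is a saturated carbon with four different groups on it: a hydrogen, a phenoxy group, the vinyl group through C1, and O4 of the cyanate group. C6 is a stereocentre, drawn with one configuration. C1 bears one hydrogen and is bonded to C6 and C9. C9 is the terminal methylene carbon of the vinyl group. O4 links C6 to C2, and C2 is triply bonded to N8, which ends the chain and bears no further group. The phenoxy group on C6 is the one substituent on the reacting atoms, and its oxygen and phenyl ring have no bond among those that change.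

The step drawn here, read from left to right, is a [3,3]-sigmatropic rearrangement of an allylic cyanate or thiocyanate to an isocyanate or isothiocyanate.

The labels give the account of the step. In the reactant, the allyl chain C6, C1, C9 and the cyanate chain O4, C2, N8 are joined at O4-C6. N8-C9 forms, joining the nitrogen end of the cyanate chain to the methylene end of the allyl chain, and O4-C6 breaks in the same step. One bond forms and one breaks. Along the chains, C6-C1 rises to a double bond, C1-C9 drops to a single bond, C2-O4 rises to a double bond, and N8-C2 drops from a triple to a double bond. The product `[O:4]=[C:2]=[N:8][CH2:9]/[CH:1]=[CH:6]\Oc1ccccc1` is an isocyanate: N8 stands on the methylene carbon C9, and C2 is doubly bonded to both N8 and O4. C6 keeps its hydrogen and its phenoxy group and is now a carbon of the double bond to C1, with its stereocentre gone. At the saddle point the reacting atoms form a ring of six atoms: C6, O4, C2, N8, C9 and C1. How far have N8-C9 and O4-C6 come at that point?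

Energies are electronic, at B3LYP-D3(BJ)/def2-SVP in the gas phase, counted from the minimum at the reactant end of the path; how far a bond has come means the share made of its change in Wiberg bond order between the path's two ends. 9.9 kcal/mol is the barrier, -28.8 kcal/mol the reaction energy. The saddle point in numbers: N8-C9 2.63 Å (bond order 0.12) and O4-C6 2.11 Å (bond order 0.27). There the two forming and breaking bonds have come 40% of their way on the mean; in its class, 162 steps computed alike, the median is 38% and eight of ten lie between 34% and 41%: this step lies at the upper edge of that span, within a point of its end. Cut in two at their median reaction energy, -29.8 kcal/mol, these steps part so: the more downhill half has its saddle points at a median of 36%, the other half at 40%: in this class the bonds have come less far at the saddle points of the more downhill steps; this step is of the less downhill half. Three classes computed alike, in the order of their median reaction energies, each with that median and with the median of how far the bonds have come at its saddle points: a 1,3-dipolar cycloaddition of an azimine to an alkyne, 158 steps: -51.5 kcal/mol, 30%; this step's class, 162 steps: -29.8 kcal/mol, 38%; a [2+2] cycloreversion of a beta-lactam to an alkene and an isocyanate, 34 steps: +13.8 kcal/mol, 66%. A next step of this step's class has 4 points to allow for around the class's median: eight of ten or more of its steps keep within that; less far the more downhill that next step is.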